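How high is the barrier of `CC(=O)[N-:2][N+:5](C)=[CH2:1].COC(OC)[C:7]#[CH:3]>>COC(OC)[C:7]1=[CH:3][CH2:1][N:5](C)[N:2]1C(C)=O`, and what does its transition state look like?

That is a good question to work through slowly, and we can begin where a forecaster began, with nothing but the two structures to look at. The forecaster thought at once that C1 and N2 would be the two ends of a dipole, with N5 in the middle. As drawn, from left to right, this step is a 1,3-dipolar cycloaddition of an azomethine imine to an alkyne. Partner A is `[CH2:1]=[N+:5](C)[N-:2]C(C)=O`, which bears C1, N2 and N5, and partner B is `[CH:3]#[C:7]C(OC)OC`, which bears C3 and C7.

Let us read the drawings carefully before going on. In partner A, N2 carries the acetyl group and a formal negative charge, while N5 carries a methyl group and a formal positive charge. In partner B, C3 is the terminal alkyne carbon and C7 carries the dimethyl acetal group. Two bonds form, C1-C3 and N2-C7, and C1-N5 drops to a single bond. The product is drawn with a five-membered ring, and C3-C7 stands in that ring as a double bond.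

Now follow the forecaster's reasoning about the height of the barrier. The forecaster reasoned that the acetyl group would pull density from the anionic nitrogen and stabilise the dipole, which would raise the barrier. It reasoned that the acetal should be only a weak perturbation of the alkyne. It thought that an alkyne would need a good deal of distortion to bend. From these points the forecaster concluded on one figure for the activation enthalpy.

The forecaster then turned to the lengths. It mistook C1 for the more nucleophilic end of the dipole, which in an azomethine imine is the terminal nitrogen, and reasoned that C1-C3 should be the more advanced contact. It expected N2-C7 to trail, since that contact would join the acylated nitrogen to the carbon bearing the acetal. The forecaster argued that both forming bonds would still stretch beyond their final lengths and that the alkyne would be only partly bent. The step should release a good deal of energy, and the forecaster concluded that the transition state would be early.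

Keep all of that in mind while we go to the calculation, one item at a time. The optimised saddle point has a single imaginary frequency of 340i cm-1, and along the path the bonds change in one stage.

Take the new bond at the methylene end. The structure has a C1-C3 distance of 2.19 Å at the transition state, set against a C1-C3 distance of 1.51 Å at the product end of the path. The blind forecast of 2.22 Å for C1-C3 at the transition state is 0.03 Å longer than the calculated value and counts as a hit.

Next comes the bond at the acetyl-bearing nitrogen. Here the calculation finds an N2-C7 distance of 2.39 Å, set against an N2-C7 distance of 1.42 Å at the product end of the path. The blind forecast of 2.50 Å for N2-C7 at the transition state is 0.11 Å longer than the calculated value and counts as a hit.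

Lengths alone tell only part of the story, so we need a second measure, and a word on what it means. Here the bond orders are of Wiberg's kind, in the IAO basis and the charges are IAO charges, at B3LYP-D3(BJ)/def2-SVP. With that settled, you can ask how far each bond has come. The structure carries a bond order of 0.32 for C1-C3 at the transition state and a bond order of 0.22 for N2-C7. The multiple bonds of the two partners stand at a bond order of 1.43 for C1-N5 and a bond order of 2.55 for C3-C7. Measured as progress, C1-C3 has covered 31% of the way to its product bond order, and N2-C7 has covered 20% of the way to its product bond order. On average the two forming bonds stand at 26% of their change in bond order. The blind forecast that the transition state would be early holds: the saddle point is early.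

What about the flow of charge between the partners? Partner A has given up 0.05 e of charge at the transition state, and partner B has taken up 0.05 e of charge at the transition state. The frontier orbitals belong beside this. The gap from the HOMO of partner A to the LUMO of partner B at B3LYP-D3(BJ)/def2-SVP, 6.7 eV, is larger than the gap from the HOMO of partner B to the LUMO of partner A at B3LYP-D3(BJ)/def2-SVP, 5.7 eV.

Now we can move on to energies, and first comes how to read them: unless the sentence names something else, read every energy as enthalpy at B3LYP-D3(BJ)/def2-TZVP on geometries from B3LYP-D3(BJ)/def2-SVP in the gas phase and every barrier as measured from the separated molecules. Bending the two partners into their saddle-point shapes has a price, and their contact with each other enters the same balance. The 12.7 kcal/mol of electronic energy to distort partner A, the 9.5 kcal/mol of electronic energy to distort partner B and the electronic interaction energy of -16.7 kcal/mol between them add up to the barrier of 5.5 kcal/mol in electronic energy above the separated molecules at B3LYP-D3(BJ)/def2-SVP in the gas phase. For the step as a whole, the calculation gives a reaction energy of -54.7 kcal/mol at B3LYP-D3(BJ)/def2-TZVP//B3LYP-D3(BJ)/def2-SVP in the gas phase, in enthalpy, between the separate, relaxed molecules of the two sides.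

That leaves the height you asked about. Level after level on the same structures (the saddle point and the minima on both sides, from B3LYP-D3(BJ)/def2-SVP), the barrier in enthalpy above the separated molecules in the gas phase reads 6.1 kcal/mol at B3LYP-D3(BJ)/def2-SVP, 10.8 kcal/mol at M06-2X/6-311+G(d,p), 11.9 kcal/mol at ωB97M-V/def2-TZVP, 11.5 kcal/mol at ωB97X-D/6-311+G(d,p) and 10.6 kcal/mol at B3LYP-D3(BJ)/def2-TZVP. The blind forecast of 18.0 kcal/mol for the barrier in enthalpy above the separated molecules at B3LYP-D3(BJ)/def2-TZVP//B3LYP-D3(BJ)/def2-SVP in the gas phase lies 7.4 kcal/mol over the calculated value.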